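The bonds to be made and broken in `C[C:3]#[N+:4][N-:10]/[CH:7]=[C:9](/C1CCC1)[CH3:6]>>C/[CH:3]=[N:4]/[N:10]=[CH:7]\[C:9](C1CCC1)=[CH2:6]` are H6-C3, which forms, and H6-C6, which breaks. The step drawn here, read from left to right, is a [1,6] shift of hydrogen from a methyl group, cis to the dipole on the far carbon of the vinyl group, to the nitrile carbon of an N-vinyl nitrile imine, giving an azine. This shift is one of two rival steps of this nitrile imine, and this calculation does not show it to beat the other, ring closure to a 4H-pyrazole. In the reactant, N4 bears a formal positive charge and N10 a formal negative charge, and a triple bond joins C3 to N4. C3 carries a methyl group and no hydrogen. N10 is bonded to C7, a vinyl carbon with one hydrogen, and C7 is double-bonded to C9. C9 bears a cyclobutyl group and the methyl carbon C6, which holds H6 and two other hydrogens. H6 starts on one end of the open chain C3, N4, N10, C7, C9, C6 and ends on the other. In the product, C3 bears the former H6, and N4-C3 is drawn as a double bond. C7-N10 rises to a double bond, C9-C7 drops to a single bond, and C6-C9 rises to a double bond. C6 is a methylene end in the product, and the product carries no formal charge. Each barrier stands above the reactant at its lowest located minimum; the barriers told here are electronic energies, all at B3LYP-D3(BJ)/def2-SVP; a solvent model enters by single points alone, on the geometries optimised in the gas phase. For this step the calculation gives a barrier of 25.2 kcal/mol in the gas phase and of 24.4 kcal/mol in a conductor-like polarizable continuum model of acetonitrile: the change of medium shifts the barrier by -0.8 kcal/mol. In the class as counted, 99 steps, the median of the shifts is -0.7 kcal/mol, and -1.1 kcal/mol to -0.3 kcal/mol is the span of eight in ten; this step, itself not counted, lies within that span. Turning to a further step of this class, the barrier in the gas phase less 0.7 kcal/mol serves as the estimate of the one in the conductor-like model of acetonitrile; the margin on that is 0.4 kcal/mol, the span's greatest distance from the median; no error of a continuum model is in that margin, only the spread of the shift; the margin of this class is larger than half of its median shift (0.4 kcal/mol against 0.7 kcal/mol): in eight of ten counted steps the barrier shifts the same way, by -1.1 kcal/mol at one end and -0.3 kcal/mol at the other, so the class gives the direction and not the size. For the step at hand, 25.2 kcal/mol less 0.7 kcal/mol gives 24.5 kcal/mol; computed in the conductor-like model of acetonitrile, the barrier is 24.4 kcal/mol, so that 0.1 kcal/mol lies between the two, inside the margin; the barrier in the gas phase, left as it is, lies 0.8 kcal/mol from the value computed in the conductor-like model of acetonitrile.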